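`Fc1c(F)c(F)c([C:7]#[N+:3][S-:4])c(F)c1F.FC(F)(F)[C:5]#[CH:1]>>Fc1c(F)c(F)c(-[c:7]2[n:3][s:4][cH:1][c:5]2C(F)(F)F)c(F)c1F`

`C[C:7]#[N+:3][S-:4].FC(F)(F)[C:5]#[CH:1]>>C[c:7]1[n:3][s:4][cH:1][c:5]1C(F)(F)F`

The pair shown is made of two reactions of a single class: from left to right as drawn, a 1,3-dipolar cycloaddition of a nitrile sulfide to an alkyne each time.

One group is changed: the pentafluorophenyl member carries a pentafluorophenyl ring on C7, and the methyl member carries a methyl group on that carbon. On the left-hand side of each reaction stand two molecules: the nitrile sulfide, with its chain C7, N3, S4, and the alkyne, with C5 bearing a trifluoromethyl group and C1 bearing hydrogen. On the right-hand side stands one molecule, built around a new five-membered ring of three carbons, one nitrogen and one sulfur. For both members the new bonds are the same two: C7-C5 forms, and S4-C1 forms. That closes the ring, which reads C7, N3, S4, C1, C5 going round. C7-N3 and C5-C1 are drawn as triple bonds on the left and as ring bonds on the right. No pair of atoms bonded on the left-hand side is parted on the right-hand side; what is gone is the two triple bonds, along with the formal charges on N3 and S4. The changed group sits directly on C7, an atom with bonds that change, on both sides: on the left it is attached to the carbon end of the nitrile sulfide, on the right to a ring carbon next to N3 and next to C5, which bears the trifluoromethyl group. In the pentafluorophenyl member the five fluorines stand on the attached ring, off the atoms with changing bonds.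

In the solvent model no structure is relaxed again: reactants and products stand as optimised in the gas phase; a reaction energy is, for both members, the difference between the separate, relaxed molecules of the two sides, left-hand side subtracted from right-hand side; only the medium changes; the reaction energies stay electronic and at B3LYP-D3(BJ)/def2-SVP; lower means further towards the negative; at 1.0 kcal/mol or less apart, two reaction energies are too close to call. For the reaction energy in the gas phase the calculation returns -86.2 kcal/mol for the pentafluorophenyl member and -87.7 kcal/mol for the methyl member, so that the methyl member lies 1.5 kcal/mol lower. In a conductor-like polarizable continuum model of toluene, -85.3 kcal/mol is computed as the reaction energy of the pentafluorophenyl member, -84.9 kcal/mol as that of the methyl member; neither is named as the lower, since 0.4 kcal/mol is too close to call. Run the methyl member's reaction forwards and the pentafluorophenyl member's backwards, on paper: the energy of that exchange is the methyl member's reaction energy less the pentafluorophenyl member's. As the medium changes, the pentafluorophenyl member's reaction energy shifts by +0.9 kcal/mol, the methyl member's by +2.8 kcal/mol; the difference between the two changes by 1.9 kcal/mol, from -1.5 kcal/mol to +0.4 kcal/mol. The count for this class covers 363 pairs built from 281 reactions: by size, reaction energies shift by 1.8 kcal/mol in the median and differences change by 0.2 kcal/mol; eight in ten differences change by no more than 0.6 kcal/mol; of 186 pairs with a lower member in the gas phase, that member is still the lower in the conductor-like model of toluene in 176, the other one in none, and the call is too close in 10; this pair was itself counted. If a further pair from the class is to be judged, take the difference as it stands in the gas phase and use that value in the conductor-like model of toluene: eight pairs out of ten stay within 0.6 kcal/mol; the ranking is kept in 176 of 186 ranked pairs; single reaction energies are shifted at least twice as much, 1.8 kcal/mol against 0.2 kcal/mol in the median; what is measured is the change of medium, not the error of the continuum model. In this pair the difference changes by 1.9 kcal/mol, outside the rule's 0.6 kcal/mol; in the gas phase the lower reaction energy belongs to the methyl member; in the conductor-like model of toluene the call is too close.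

How often such an estimate holds was counted on some computed cases of the class; for further cases it may hold less often.

With the geometries unchanged, a better level, ωB97M-V/def2-TZVP, gives gas-phase reaction energies of -95.2 kcal/mol for the pentafluorophenyl member and -92.8 kcal/mol for the methyl member. By those values the pentafluorophenyl member has the lower reaction energy, the reverse of the order found above. In toluene, by the same solvent shifts as above, they become -94.3 kcal/mol for the pentafluorophenyl member and -90.0 kcal/mol for the methyl member, so there the pentafluorophenyl member has the lower reaction energy.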